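The cyclobutyl member: `C[C:7](=[O:8])[C@H:4](C1CCC1)[SiH:9](C)C>>C/[C:7]([O:8][SiH:9](C)C)=[CH:4]\C1CCC1`

The 2-pyridyl member: `C[C:7](=[O:8])[C@H:4](c1ccccn1)[SiH:9](C)C>>C/[C:7]([O:8][SiH:9](C)C)=[CH:4]\c1ccccn1`

One class holds both reactions shown: taken from left to right as drawn, either one is a 1,3-shift of a silyl group from carbon to oxygen.

The single change between the two is the group on C4: a cyclobutyl group in the cyclobutyl member, a 2-pyridyl group in the 2-pyridyl member. The cyclobutyl group is a four-membered ring of carbons, and the 2-pyridyl group is a six-membered ring with one nitrogen, attached through the carbon next to that nitrogen.

Left-hand side, both members: a ketone. C7 carries a methyl group and O8, and it is singly bonded to C4. C4 is a stereocentre bearing a hydrogen, the varied group and Si9, a silicon with two methyl groups and a hydrogen. Right-hand side, both members: a silyl enol ether. The Si9-O8 bond forms and the Si9-C4 bond breaks. C7-O8 drops to a single bond, and C4-C7 rises to a double bond. The varied group sits directly on C4 on both sides, so it stands on an atom whose bonds change. On the left, C4 holds that group and Si9 on the same carbon. On the right, C4 is an alkene carbon and no longer a stereocentre, and the group is attached at that end of the double bond, with O8 on the other end.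

A difference of 1.0 kcal/mol or less is too close to call; above that, the lower reaction energy is the more negative or less positive one; what is compared throughout is the electronic reaction energy at B3LYP-D3(BJ)/def2-SVP; either member's reaction energy is a difference between the reactant and the product, each at its lowest located minimum: right-hand side less left-hand side; the structures of reactants and products were optimised once, in the gas phase, and both media use them.

For the reaction energy in the gas phase the calculation returns -6.2 kcal/mol for the cyclobutyl member and -9.7 kcal/mol for the 2-pyridyl member, so that the 2-pyridyl member lies 3.5 kcal/mol lower.

The reaction energies in a conductor-like polarizable continuum model of acetonitrile are -4.2 kcal/mol (the cyclobutyl member) and -8.5 kcal/mol (the 2-pyridyl member): a difference of 4.3 kcal/mol, and the 2-pyridyl member lies lower.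

The difference, the 2-pyridyl member's reaction energy less the cyclobutyl member's, is what a formal exchange would cost or give: the 2-pyridyl member's reaction forwards together with the cyclobutyl member's backwards.

On going from the gas phase to the conductor-like model of acetonitrile the reaction energy of the cyclobutyl member shifts by +2.0 kcal/mol, the one of the 2-pyridyl member by +1.2 kcal/mol; that takes the difference from -3.5 kcal/mol to -4.3 kcal/mol: a change of 0.8 kcal/mol.

For 196 pairs from 185 reactions of the class, the median shift of a reaction energy is 1.9 kcal/mol in size, the median change of a difference 0.4 kcal/mol; eight in ten differences change by 0.7 kcal/mol or less; a lower member can be named in the gas phase in 145 pairs: in the conductor-like model of acetonitrile the same member is lower in 135, the other in none, and the call is too close in 10; that count includes this pair.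

If the pair is a new one of this class, estimate the difference in the conductor-like model of acetonitrile by the one in the gas phase; eight times out of ten the two lie within 0.7 kcal/mol; the ranking is kept in 135 of 145 ranked pairs; for a single reaction energy the median shift is 1.9 kcal/mol, two times the difference's 0.4 kcal/mol or more; the counts compare one setting with the other and give no verdict on the continuum model.

This pair's own difference changes by 0.8 kcal/mol between the two settings, outside the rule's 0.7 kcal/mol; and the 2-pyridyl member keeps the lower reaction energy from the gas phase to the conductor-like model of acetonitrile.

How often such an estimate holds was counted on some computed cases of the class; for further cases it may hold less often.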